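Let's begin with what the forecaster could see, and what it could not. You should picture the same sheet of paper it had: the structures, the bonds that change, the level and the medium. It had no energy, no length and no charge from the calculation.

Here is the reaction as drawn: `Brc1cc([c:3](c(C(=O)Nc2nc3c(o2)ccc(Cl)c3)c1)[O-:6])Br.[CH3:7][Br:9]>>o1c2ccc(Cl)cc2nc1NC(c1[c:3]([O:6][CH3:7])c(Br)cc(c1)Br)=O.[Br-:9]`

The drawing shows an SN2 attack on an alkyl halide by an aryloxide.

What can you read off the drawing? C3 carries O6, and O6 bears the formal negative charge. The ring carbons next to C3 hold a bromine on one side and the amide carbonyl on the other. The amide nitrogen links to a fused ring system that bears a chlorine. In the bromomethane, C7 carries three hydrogens and Br9. Which bonds must change? O6-C7 forms and C7-Br9 breaks, so the product has a methyl group on oxygen, and bromide stands alone.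

How did the forecaster reason from there? The forecaster pictured O6 attacking C7 from the back while bromide left from the opposite side. The forecaster reasoned that a small, localized oxygen anion would have a transition state below the separated partners. The forecaster argued that this anion would be a weak nucleophile, with its charge spread into the ring and steadied by its substituents. It reasoned that an internal contact between the amide hydrogen and O6 would have to weaken as charge moved onto the bromide. The forecaster concluded that the transition state should lie above the separated reactants.

And the bonds? The forecaster expected a somewhat later transition state than for a hard alkoxide, given a weak nucleophile and a moderate driving force. It expected C7-Br9 to be clearly stretched and O6-C7 to stay well above its length in the product.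

Now for the calculation. The neural network potential OrbMol v2 yielded both energies and geometries. For all that follows, the measure is gas-phase electronic energy, from the separate molecules, unless noted.

How high is the climb? The calculation arrives at a 16.6 kcal/mol barrier. The blind forecast of 5.0 kcal/mol for the barrier came out 11.6 kcal/mol too low. The barrier is that of a single initial conformer.

Now look at the saddle point itself. GFN2-xTB supplied the Wiberg bond orders and the charges. You find O6-C7-Br9 at 178° in the transition state. What about the bond from O6 back to the ring? There the computation shows a bond order of 1.24 for C3-O6 in the transition structure. And the charge? The substrate has given up charge at the transition state, and the bromomethane has taken up charge at the transition state.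

Take the forming bond, and note O6-C7 at 1.48 Å at the path's product end. Beside that stand a bond order of 0.44 for O6-C7 at the saddle and O6-C7 measuring 1.86 Å at the transition state. The guess of 2.00 Å for O6-C7 lay 0.14 Å too long.

And the breaking bond? Its reference is C7-Br9 measuring 1.95 Å at the reactant end. Next come a bond order of 0.45 for C7-Br9 in the transition structure and C7-Br9 measuring 2.55 Å at the transition state. The guess of 2.37 Å for C7-Br9 lay 0.18 Å too short. The potential was fitted to ωB97M-V in def2-TZVPD.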